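The bonds that have to be made and broken in `CC[C:7]([CH-:10][N+:9](C)=[CH2:4])=[C:8](C)[CH3:1]>>CC/[C:7](=[CH:10]/[N:9](C)[CH3:4])[C:8](C)=[CH2:1]` are H1-C4, which forms, and H1-C1, which breaks. As drawn, from left to right, this step is a [1,6] shift of hydrogen from a methyl group, cis to the dipole on the far carbon of the vinyl group, to the methylene end of a vinyl azomethine ylide, giving an N-methyl-1-aminodiene. The reactant is an uncharged molecule with two formal charges: N9 bears the positive one and C10, a carbon with a single hydrogen, the negative one. N9 carries a methyl group, a single bond to C10 and a double bond to C4, the methylene end of the ylide. C10 is bonded to C7, which carries an ethyl group and a double bond to C8. C8 carries two methyl groups, and one of them is C1, the carbon that holds H1. On the product side the former H1 stands on C4, which has become a methyl group on N9, and the nitrogen carries two methyl groups and no formal charge. N9-C4 drops to a single bond. C7-C10 rises to a double bond. C8-C7 drops to a single bond. C1-C8 rises to a double bond, and C1 is a methylene end. The product chain C10, C7, C8, C1 is a diene with N9 on its terminal carbon C10 and a methyl group on C8, and C10 bears no formal charge. The energies are electronic, in the gas phase; a reaction energy is the difference between the reactant and the product, each at its lowest located minimum; one set of geometries, optimised at B3LYP-D3(BJ)/def2-SVP, serves both levels. From M06-2X/def2-TZVP to ωB97M-V/def2-TZVP this step's reaction energy goes from -24.3 kcal/mol to -25.5 kcal/mol: the reaction energy shifts by -1.2 kcal/mol. In this class, with 127 steps counted, the median shift is -1.7 kcal/mol, with eight of ten between -2.6 kcal/mol and -1.0 kcal/mol; among those counted, this step lies inside that span. As to a further step of the class, take 1.7 kcal/mol off its reaction energy at M06-2X/def2-TZVP to estimate the one at ωB97M-V/def2-TZVP, allowing 0.9 kcal/mol, that span's farthest reach from its median; such a margin covers the move from one level to the other and says nothing of the error left at the second; in this class the margin exceeds half of the median shift (0.9 kcal/mol against 1.7 kcal/mol): eight of ten counted steps shift the same way, by anything from -2.6 kcal/mol to -1.0 kcal/mol, so the rule gives the direction rather than the size. This step by the rule: -24.3 kcal/mol less 1.7 kcal/mol comes to -26.0 kcal/mol; the value computed at ωB97M-V/def2-TZVP is -25.5 kcal/mol, 0.5 kcal/mol away, inside the margin; without the median shift the two values lie 1.2 kcal/mol apart.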